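`C[Si](C)(C)[C-:6]([CH:4]=[CH2:9])[N+:2](C)=[CH2:1]>>C[Si](C)(C)[C:6]1=[CH:4][CH2:9][CH2:1][N:2]1C`

`C[N+:2]([C-:6](C1OCCO1)[CH:4]=[CH2:9])=[CH2:1]>>C[N:2]1[C:6](C2OCCO2)=[CH:4][CH2:9][CH2:1]1`

The pair shown is made of two reactions of a single class: from left to right as drawn, a 1,5-electrocyclisation of a C-vinyl azomethine ylide each time.

The trimethylsilyl member and the 1,3-dioxolan-2-yl member share one reacting skeleton. On each left-hand side, N2 bears a positive formal charge and a double bond to the methylene carbon C1, while C6, bonded to N2, bears a negative formal charge and the vinyl unit of C4 and C9. Each right-hand side is an uncharged five-membered ring with one carbon-carbon double bond. The ring runs from N2 through C1, C9, C4 and C6 back to N2. The right-hand side has one bond that the left-hand side lacks: the new bond C1-C9, which closes the ring. No bond is gone from the drawing, but three drawn bond orders differ between the sides: N2-C1 drops to a single bond, C4-C9 drops to a single bond, and C6-C4 rises to a double bond. The one group that is changed is the substituent on C6. In the trimethylsilyl member it is a silicon atom bearing three methyl groups; in the 1,3-dioxolan-2-yl member it is a saturated five-membered ring, attached through its carbon between two oxygen atoms. On both sides of each reaction this group stands on C6, itself an atom of the bond C6-C4.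

What is compared throughout is the electronic reaction energy at B3LYP-D3(BJ)/def2-SVP; structures are not part of the comparison: reactants and products are the gas-phase ones in both media; either member's reaction energy is a difference between the reactant and the product, each at its lowest located minimum: right-hand side less left-hand side; a difference of 1.0 kcal/mol or less is too close to call; above that, the lower reaction energy is the more negative or less positive one.

The trimethylsilyl member's reaction energy in the gas phase amounts to -41.0 kcal/mol, the 1,3-dioxolan-2-yl member's to -39.8 kcal/mol; the two differ by 1.2 kcal/mol, with the trimethylsilyl member the lower.

In a conductor-like polarizable continuum model of acetonitrile, -38.6 kcal/mol is computed as the reaction energy of the trimethylsilyl member, -36.2 kcal/mol as that of the 1,3-dioxolan-2-yl member: a difference of 2.4 kcal/mol, and the trimethylsilyl member lies lower.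

The difference, the 1,3-dioxolan-2-yl member's reaction energy less the trimethylsilyl member's, is what a formal exchange would cost or give: the 1,3-dioxolan-2-yl member's reaction forwards together with the trimethylsilyl member's backwards.

As the medium changes, the trimethylsilyl member's reaction energy shifts by +2.4 kcal/mol, the 1,3-dioxolan-2-yl member's by +3.6 kcal/mol; the difference was +1.2 kcal/mol and becomes +2.4 kcal/mol: a change of 1.2 kcal/mol.

In this class, where 122 pairs of 78 reactions are counted, the median shift of a reaction energy is 1.8 kcal/mol in size, the median change of a difference 0.7 kcal/mol; eight in ten differences change by 1.5 kcal/mol or less; 107 pairs can be ranked in the gas phase, and in the conductor-like model of acetonitrile the ranking is unchanged in 93, reversed in 1 and lost, as too close, in 13; this pair was itself counted.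

Given a further pair from this class, carry the difference in the gas phase over unchanged; eight times out of ten the difference in the conductor-like model of acetonitrile lies within 1.5 kcal/mol of that; the lower member stays the lower in 93 of 107 pairs that can be ranked; single reaction energies are shifted at least twice as much, 1.8 kcal/mol against 0.7 kcal/mol in the median; the 1.5 kcal/mol reflects how the differences scatter, not how accurate the continuum model is.

Carried over unchanged, this pair's difference would be off by 1.2 kcal/mol, within the 1.5 kcal/mol allowed; the ranking is the same both times: the trimethylsilyl member lies lower in the gas phase and in the conductor-like model of acetonitrile.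

How often such an estimate holds was counted on some computed cases of the class; for further cases it may hold less often.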